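The same bonds stand on both sides of this step, and the same atoms keep their places in the drawing: `c1[cH:8][c:10]2c(cc1)[nH][cH:1][c:3]2-[c:5]1[cH:2]c(-c2ccc3c(CCCC3)c2)[nH]c([c:9]1[C:7]#N)=O`. No bond forms or breaks: this is a rotation around the bond linking two aromatic rings, through the plane. The molecule is built on a pyridone ring, whose carbonyl carbon is bonded to C9 and to the ring nitrogen. C9 carries the cyano group through C7, and the carbon between the ring nitrogen and C2 carries a tetrahydronaphthalene unit, joined through its aromatic ring. The neural network potential OrbMol v2 provided both energies and geometries. C5 of the pyridone is bonded to C3, a carbon of the five-membered ring of an indole, and the single bond C5-C3 is the axis of the motion. Of the four atoms beside the axis, C10 belongs to a fused ring, C1 bears a hydrogen, C9 bears a cyano group and C2 bears a hydrogen. H8 sits on the benzene ring of the indole, on the carbon bonded to C10.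

The drawing leaves several matters open. How far apart do the ring planes stand at the start, and where do they go? Which atoms face each other at the transition state, and how near does the cyano group come to the indole? Does the bond C5-C3 stretch on the way? What does the passage cost in energy, and does the end lie level with the start?

The ring planes give the first answer. The angle between the two ring planes moves from about 35° through 0° in the transition structure to about 35°. At the transition state C9 faces C1 and C2 faces C10. At the saddle point the torsion angle C9-C5-C3-C10 comes to 180°. Each of the two edges has its own contact. On the edge where C9 faces C1, the closest contact at the transition state is C7···H1 at 2.29 Å. At the saddle point, where C2 meets C10, H2···H8 is down to 1.75 Å. The atoms at the axis give the remaining readings. The angle C9-C5-C3 reads 125° at the saddle, against 123° at the start and 123° at the end. C5-C3 goes from 1.46 Å through 1.47 Å at the saddle point to 1.46 Å.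

The energies come last. The scale is gas-phase electronic energy, from the starting minimum, where nothing else is named. The motion meets a barrier of 3.3 kcal/mol in electronic energy. The path started from one starting conformer. The same climb takes 4.1 kcal/mol as the free energy of activation at 298 K (low modes after Grimme). The potential was trained to match ωB97M-V/def2-TZVPD. The end lies at 0.1 kcal/mol in electronic energy against the start, which counts as level. In free energy at 298 K, end minus start is 0.2 kcal/mol. The passage with C9 facing C10 was not computed.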